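`C[C:2]#[N+:5][S-:8].CCO[CH:6]=[C:4](C)C>>CCO[C@@H:6]1[S:8][N:5]=[C:2](C)[C:4]1(C)C`

`FC(F)[C:2]#[N+:5][S-:8].CCO[CH:6]=[C:4](C)C>>CCO[C@@H:6]1[S:8][N:5]=[C:2](C(F)F)[C:4]1(C)C`

Taken from left to right as drawn, the one reaction is a 1,3-dipolar cycloaddition of a nitrile sulfide to an alkene and so is the other.

The single change between the two reactions is the group on C2: the methyl member has a methyl group there, the difluoromethyl member a difluoromethyl group. The left-hand side of each reaction holds two separate molecules. One is the nitrile sulfide, with C2, N5 and S8 in a row, a triple bond between C2 and N5, a positive charge on N5 and a negative charge on S8. The other, the alkene, has a double bond between C4 and C6, an ethoxy group on C6 and two methyl groups on C4. The right-hand side of each reaction holds one molecule, with a five-membered ring and no formal charges. The ring runs through C2, N5, S8, C6 and C4. The bonds C2-C4 and S8-C6 are new on this side. C4-C6 drops to a single bond, and C2-N5 is drawn as a double bond. No pair of atoms bonded on the left-hand side is separated on the right-hand side. On both sides the changed group stands directly on C2, an atom whose bonds change.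

Both reaction energies are defined alike: the difference between the separate, relaxed molecules of the two sides, with the left-hand side subtracted; the four reaction energies are electronic energies, computed at B3LYP-D3(BJ)/def2-SVP; lower means more negative or less positive, and a lower member is named only where the two differ by more than 1.0 kcal/mol; the structures of reactants and products were optimised once, in the gas phase, and both media use them.

For the reaction energy in the gas phase the calculation returns -41.8 kcal/mol for the methyl member and -51.4 kcal/mol for the difluoromethyl member, so that the difluoromethyl member lies 9.6 kcal/mol lower.

In a conductor-like polarizable continuum model of toluene the reaction energy of the methyl member is -40.0 kcal/mol and that of the difluoromethyl member -50.8 kcal/mol; the difluoromethyl member's reaction energy is the lower of the two, by 10.8 kcal/mol.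

The difference, the difluoromethyl member's reaction energy less the methyl member's, is itself a reaction energy: that of a formal exchange, the difluoromethyl member's reaction run forwards and the methyl member's run backwards.

Putting the conductor-like model of toluene in place of the gas phase shifts the methyl member's reaction energy by +1.8 kcal/mol and the difluoromethyl member's by +0.6 kcal/mol; the difference reads -9.6 kcal/mol in the gas phase and -10.8 kcal/mol in the conductor-like model of toluene and so changes by 1.2 kcal/mol.

From 621 reactions of this class 1,131 pairs were formed and counted: a reaction energy shifts by 1.4 kcal/mol in the median, a difference by 0.4 kcal/mol (sizes only); eight in ten differences change by 0.8 kcal/mol at most; for the 879 pairs that can be ranked in the gas phase, the ranking in the conductor-like model of toluene is the same in 854, reversed in 1 and too close to call in 24; this pair is part of that count.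

Given a further pair from this class, the difference in the conductor-like model of toluene can be put equal to the one in the gas phase, a rule that is off by 0.8 kcal/mol or less eight times out of ten; in 854 of the 879 ranked pairs the lower member stays the same; for a single reaction energy the median shift is 1.4 kcal/mol, two times the difference's 0.4 kcal/mol or more; whether the continuum model is right in itself, these counts do not say.

For this pair the rule is off by 1.2 kcal/mol, a miss outside the 0.8 kcal/mol that covers eight pairs in ten; and the difluoromethyl member keeps the lower reaction energy from the gas phase to the conductor-like model of toluene.

How often such an estimate holds was counted on some computed cases of the class; for further cases it may hold less often.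

The gas-phase reaction energies are better taken from ωB97M-V/def2-TZVP, which on the same geometries gives -50.2 kcal/mol for the methyl member and -59.6 kcal/mol for the difluoromethyl member.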